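A: One change only. In `C/[N:4]=[C:7](C)/[CH:3]=[CH:8]\O` the carbon C3 bears a hydrogen; in `C/[N:4]=[C:7](C)/[C:3](O)=[CH:8]\O` it bears a hydroxy group. Everything else is as drawn in both: the N-methyl imine, the methyl group on C7, the hydroxy group on C8.

B: Where does C3 sit relative to the reacting atoms?

A: Inside them. The labelled reaction of the hydrogen member is `C/[N:4]=[C:7](C)/[CH:3]=[CH:8]\O>>C[N:4]1[C@H:8](O)[CH:3]=[C:7]1C`. The new bond C8-N4 closes a ring of four atoms in the product. C8-C3 drops to a single bond, C7-C3 rises to a double bond, and C7-N4 drops to a single bond. C3 takes part in two bonds that change order, and it is the neighbour of C8, one of the two atoms of the new bond.

B: Then the questions. How high is each barrier? What charge sits on C8 and on N4 at each saddle point? What is the reaction energy of each member?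

A: The conventions before any energy: barriers are counted from the reactant as the data set optimised it on its own; unless something else is named they are given in electronic energy, in the gas phase, at B3LYP-D3/TZVP. The energies are the RGD1 data set's own, at B3LYP-D3/TZVP; the set assigned each saddle point to its reaction with a trained classifier and reports no path followed from any of them at a DFT level; bond orders and charges are ours, at B3LYP-D3(BJ)/def2-SVP on the data set's geometries.

B: And the barriers?

A: For the pair, going from the hydrogen member to the hydroxy member lowers the barrier in electronic energy at B3LYP-D3/TZVP in the gas phase (above the reactant as the data set optimised it on its own) by 6.7 kcal/mol, from 46.8 kcal/mol to 40.1 kcal/mol.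

B: Now the two saddle points. In each, the reacting atoms form a ring of four atoms. Where between reactant and product does each one lie?

A: By the computed bond changes, the transition state is central in both members.

B: Before charges, say what they are.

A: On the scheme: the charges are IAO charges and the bond orders are of Wiberg's kind, in the IAO basis, at B3LYP-D3(BJ)/def2-SVP on the data set's geometries.

B: The varied group stands next to C8. What is found on that carbon?

A: On C8, the charge on C8 at the transition state of the hydrogen member, 0.20 e, is more positive than that at the transition state of the hydroxy member, 0.14 e.

B: And its partner in the new bond, N4, two atoms from the varied group?

A: On the nitrogen, the charge on N4 at the transition state of the hydrogen member, -0.31 e, and that at the transition state of the hydroxy member, -0.29 e, are about the same.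

B: What of the products, `CC1=C[C@@H](O)N1C` and `CC1=C(O)[C@H](O)N1C`?

A: For the two sides of each step, the reaction energy in electronic energy at B3LYP-D3/TZVP in the gas phase (between the molecules of the two sides, each as the data set optimised it on its own) for the hydroxy member, 9.7 kcal/mol, is lower than that for the hydrogen member, 20.9 kcal/mol.

B: Back to C8. Does its charge at the transition state go along with the barrier in this pair?

A: In this pair the lower barrier in electronic energy at B3LYP-D3/TZVP in the gas phase goes with the less positive charge on C8 at the transition state.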